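In the step drawn as `[CH:2]#[N+:4][S-:7].C/[CH:6]=[N:3]/C>>C[C@@H:6]1[S:7][N:4]=[CH:2][N:3]1C`, C2 carries a single hydrogen and N4 is its neighbour across a triple bond; N4 holds the positive formal charge and S7, bonded to N4, the negative one. C6 carries a methyl group and a hydrogen, N3 carries a methyl group, and the two are joined by a double bond. Partner A is `[CH:2]#[N+:4][S-:7]`, which bears C2, N4 and S7, and partner B is `C/[CH:6]=[N:3]/C`, which bears N3 and C6. As drawn, from left to right, this step is a 1,3-dipolar cycloaddition of a nitrile sulfide to an imine.

The new bonds are C2-N3 and S7-C6: two bonds form, and each joins an atom of partner A to an atom of partner B. The drawn product, `C[C@@H:6]1[S:7][N:4]=[CH:2][N:3]1C`, holds a five-membered ring. In that ring C2-N4 is a double bond as drawn, and N3-C6 drops to a single bond. C6, with its methyl group and its hydrogen, is now a ring atom between N3 and S7. Do the two new bonds form in one stage, or does an intermediate lie between them? How long is each at the saddle point, and how far has each come there? Which partner hands electrons to the other, and what does it cost to bend each partner into shape? How high is the barrier, and where does the step end?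

The saddle point shows 2.05 Å for C2-N3 and 3.05 Å for S7-C6 at the transition state, and it has a single imaginary frequency of 275i cm-1. The same two bonds in the finished ring come to a C2-N3 distance of 1.38 Å at the product end of the path and an S7-C6 distance of 1.87 Å. The bond orders are of Wiberg's kind, in the IAO basis and the charges are IAO charges, at B3LYP-D3(BJ)/def2-SVP. In those terms, the bond order of C2-N3 at the transition state, 0.32, is larger than that of S7-C6, 0.14. The multiple bonds of the partners stand at a bond order of 2.26 for C2-N4 at the transition state and a bond order of 1.76 for N3-C6. C2-N3 has covered 26% of the way to its product bond order, and S7-C6 has covered 14% of the way to its product bond order. On average the two forming bonds stand at 20% of their change in bond order, and the saddle point is early. As for the sequence, along the path C2-N3 changes before S7-C6, and the path runs in one stage. On the electrons, partner B has given up 0.13 e of charge at the transition state, and partner A has taken up 0.13 e of charge at the transition state.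

Energies come next. The level is ωB97M-V/def2-TZVP//B3LYP-D3(BJ)/def2-SVP in the gas phase and the energies are given in free energy (low modes after Grimme, 1 atm), unless something else is named; a barrier is counted from the complex of the two partners. Turning to the cost of bending, the electronic distortion energy of partner A at B3LYP-D3(BJ)/def2-SVP in the gas phase, 12.1 kcal/mol, is larger than that of partner B, 2.8 kcal/mol. Against that cost stands an electronic interaction energy of -15.0 kcal/mol between the two distorted partners at the transition state at B3LYP-D3(BJ)/def2-SVP in the gas phase. The calculation gives a barrier in free energy (low modes after Grimme, 1 atm) above the complex of the two partners at ωB97M-V/def2-TZVP//B3LYP-D3(BJ)/def2-SVP in the gas phase that comes to 11.7 kcal/mol. The step ends at a reaction energy of -36.7 kcal/mol in free energy (low modes after Grimme, 1 atm) between the minima at the two ends of the path at ωB97M-V/def2-TZVP//B3LYP-D3(BJ)/def2-SVP in the gas phase.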